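`C[C:3]1=[C:8](Br)[C@@H:4]2[O:1][C:6](=O)[C@@:2]1(Cl)[CH:10]=[CH:11]2`

The bridgehead C2 carries a chlorine atom and is bonded to the carbonyl carbon C6. The other bridgehead, C4, carries a hydrogen atom and is bonded to the ring oxygen O1, which closes the lactone bridge to C6. C3, next to C2, bears a methyl group; C8, next to C4, bears a bromine atom; and C3 and C8 share a double bond. The two bridgeheads are also linked through the double bond C10-C11. The step as drawn is `C[C:3]1=[C:8](Br)[C@@H:4]2[O:1][C:6](=O)[C@@:2]1(Cl)[CH:10]=[CH:11]2>>O=[C:6]=[O:1].C[c:3]1[c:2](Cl)[cH:10][cH:11][cH:4][c:8]1Br`. The step drawn here, read from left to right, is a retro-Diels-Alder loss of carbon dioxide from the bicyclic adduct of a 2-pyrone and an alkyne. Two bonds break, C2-C6 and C4-O1. C6 and O1 leave in carbon dioxide, and O1-C6 rises to a double bond. The six carbons C2, C3, C8, C4, C11 and C10 remain as a benzene ring.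

The forecaster reasoned that a bridged bicyclic framework would give way to a benzene ring and a very stable linear molecule. It concluded that the reaction should release energy on both counts. The forecaster argued that the chlorine on C2 should lower the barrier somewhat. It reasoned that the new ring should already be felt at the saddle point and should lower the barrier as well.

How high the saddle point lies is the next question. What follows is electronic energy at ωB97M-V/def2-TZVP on geometries from B3LYP-D3(BJ)/def2-SVP in the gas phase wherever nothing else is named, with each barrier counted from the reactant at its lowest located minimum. The calculation finds a barrier of 19.2 kcal/mol in electronic energy above the reactant at its lowest located minimum at ωB97M-V/def2-TZVP//B3LYP-D3(BJ)/def2-SVP in the gas phase. The blind forecast of 27.0 kcal/mol for the barrier in electronic energy above the reactant at its lowest located minimum at ωB97M-V/def2-TZVP//B3LYP-D3(BJ)/def2-SVP in the gas phase was 7.8 kcal/mol too high. The minimum at the reactant end of the path is a starting point of its own. Counted from there, the step has a barrier of 19.2 kcal/mol in electronic energy above the minimum at the reactant end of the path at ωB97M-V/def2-TZVP//B3LYP-D3(BJ)/def2-SVP in the gas phase.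

Other levels can be applied to the same geometries. With the saddle point and the minima on both sides kept as optimised at B3LYP-D3(BJ)/def2-SVP, the barrier in electronic energy above the reactant at its lowest located minimum in the gas phase comes to 14.6 kcal/mol at B3LYP-D3(BJ)/def2-SVP, 14.4 kcal/mol at B3LYP/6-31G(d), 20.6 kcal/mol at M06-2X/6-31G(d) and 19.2 kcal/mol at ωB97M-V/def2-TZVP. The level that supplied the geometries serves as the reference for two shifts. Set against B3LYP-D3(BJ)/def2-SVP, B3LYP/6-31G(d)//B3LYP-D3(BJ)/def2-SVP moves the barrier, counted from the reactant at its lowest located minimum, by 0.2 kcal/mol, which counts as about the same, both in electronic energy in the gas phase. Set against B3LYP-D3(BJ)/def2-SVP, M06-2X/6-31G(d)//B3LYP-D3(BJ)/def2-SVP raises the barrier, counted from the reactant at its lowest located minimum, by 6.0 kcal/mol, both in electronic energy in the gas phase.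

Where the step leads is the last question. The path has a reaction energy of -54.8 kcal/mol in electronic energy between the minima at the two ends of the path at B3LYP-D3(BJ)/def2-SVP in the gas phase. The path also has a reaction energy of -49.5 kcal/mol in electronic energy between the minima at the two ends of the path at ωB97M-V/def2-TZVP//B3LYP-D3(BJ)/def2-SVP in the gas phase. The products show a reaction energy of -46.2 kcal/mol in electronic energy between the separate, relaxed molecules of the two sides at ωB97M-V/def2-TZVP//B3LYP-D3(BJ)/def2-SVP in the gas phase. The blind forecast of -50.0 kcal/mol for the reaction energy in electronic energy between the separate, relaxed molecules of the two sides at ωB97M-V/def2-TZVP//B3LYP-D3(BJ)/def2-SVP in the gas phase was 3.8 kcal/mol too low.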